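`[CH2:8]=[O+:2][O-:3].O=C1CCC[CH:5]=[C:6]1Cl`

Let us put the bonds on the board. C8-C5 forms and O3-C6 forms; those are the two new bonds. Within the three-atom partner, C8-O2 drops to a single bond, and within the ring partner C5-C6 drops to a single bond.

Now the molecules. One partner is `[CH2:8]=[O+:2][O-:3]`: a methylene end C8, a central oxygen O2 that carries the formal positive charge, and a terminal oxygen O3 that carries the negative one. The other partner is `O=C1CCC[CH:5]=[C:6]1Cl`, a six-membered ring with a ketone group; C6 bears the chlorine and is bonded to the carbonyl carbon, while C5 bears a hydrogen and continues into the chain of methylene groups. The product is `O=C1CCC[C@@H:5]2[CH2:8][O:2][O:3][C@:6]12Cl`. In it a new five-membered ring, made of C5, C8, O2, O3 and C6, shares the C5-C6 edge with the old six-membered ring. The carbon end of the three-atom partner goes to C5, the terminal oxygen goes to the chlorine-bearing C6. The calculated transition state has the exo shape.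

What do we want to know? How high is the barrier? Where on the path does the transition state lie? Do the two new bonds change together, or one after the other? And where do the atoms stand at the product end?

Two conventions, so that we all read the same thing. On bond orders: the bond orders are of Wiberg's kind, in the IAO basis. On energies: what follows is electronic energy at B3LYP-D3(BJ)/def2-SVP in the gas phase wherever nothing else is named, with each barrier counted from the complex of the two partners.

We walk from the reactant end and stop at the top of the climb, with our eyes on the two gaps between the partners, carbon to carbon and oxygen to carbon. In the calculation, 28% into the stretch of the path in which the bonds change, the electronic energy at B3LYP-D3(BJ)/def2-SVP in the gas phase stands at 2.7 kcal/mol above the complex of the two partners; C8-C5 is 2.30 Å long (bond order 0.28), O3-C6 is 2.47 Å long (0.15). For the height of this step we write a barrier of 2.7 kcal/mol in electronic energy above the complex of the two partners at B3LYP-D3(BJ)/def2-SVP in the gas phase. The single point on the same geometry gives a barrier of 4.4 kcal/mol in electronic energy above the complex of the two partners at ωB97M-V/def2-TZVP//B3LYP-D3(BJ)/def2-SVP in the gas phase.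

Next question on the board: the sequence of the two new bonds. Followed over the whole stretch, along the path C8-C5 changes before O3-C6.

What remains is the product end. There we look at the same two distances again, now as ring bonds of the five-membered ring, and at the energy relative to our starting complex. At that end of the computed path, 99% into the stretch of the path in which the bonds change, the electronic energy at B3LYP-D3(BJ)/def2-SVP in the gas phase stands at 47.1 kcal/mol below the complex of the two partners; C8-C5 is 1.56 Å long (bond order 0.96), O3-C6 is 1.51 Å long (0.91).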